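`C[SiH:5](C)[CH2:3][CH:2]=[O:4]>>C[SiH:5](C)[O:4][CH:2]=[CH2:3]`

`C[SiH:5](C)[CH2:3][C:2](c1cc(F)cc(F)c1)=[O:4]>>C[SiH:5](C)[O:4][C:2](c1cc(F)cc(F)c1)=[CH2:3]`

Read from left to right, both reactions drawn here are of one class: each is a 1,3-shift of a silyl group from carbon to oxygen.

The single change between the two structures is the group on C2: the hydrogen member carries a hydrogen atom there, and the 3,5-difluorophenyl member carries a benzene ring with fluorine atoms at both meta positions. The reactant of the hydrogen member is an aldehyde, and that of the 3,5-difluorophenyl member is an aryl ketone. In both, C2 is double-bonded to O4 and single-bonded to the methylene carbon C3, and C3 bears the silicon atom Si5, which also carries two methyl groups and one hydrogen atom. One bond forms and one breaks in each reaction: Si5-O4 forms and Si5-C3 breaks. C2-O4 drops to a single bond, and C3-C2 rises to a double bond. The changed group stands on C2, the atom between C3 and O4; C2 neither gains nor loses a bonded neighbour, and it is next to both atoms that do. Each product is a silyl enol ether with a terminal methylene group at C3 and with O4 as the link between C2 and Si5; C2 keeps the hydrogen atom in the hydrogen member and the ring in the 3,5-difluorophenyl member.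

The numbers compared are barriers at B3LYP-D3(BJ)/def2-SVP in the gas phase; gaps of 1.0 kcal/mol or less are left uncalled; either member's barrier starts from the reactant at its lowest located minimum; one set of geometries, from B3LYP-D3(BJ)/def2-SVP, serves both kinds of energy, and the harmonic frequencies come from there too; a zero-point-corrected energy holds the electronic energy and the zero-point energy of the harmonic vibrations.

In electronic energy, the hydrogen member has a barrier of 35.0 kcal/mol and the 3,5-difluorophenyl member one of 33.1 kcal/mol; the gap is 1.9 kcal/mol, and the lower barrier is the 3,5-difluorophenyl member's.

The barriers in the zero-point-corrected energy are 34.3 kcal/mol for the hydrogen member and 32.1 kcal/mol for the 3,5-difluorophenyl member: the 3,5-difluorophenyl member has the lower barrier, by 2.2 kcal/mol.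

The barriers move by -0.7 kcal/mol for the hydrogen member and by -1.0 kcal/mol for the 3,5-difluorophenyl member between electronic energy and the zero-point-corrected energy; the gap between the two, counted as the 3,5-difluorophenyl member's barrier less the hydrogen member's, changes from -1.9 kcal/mol to -2.2 kcal/mol, by 0.3 kcal/mol.

Over 196 counted pairs, made of 185 reactions of this class, by size, the median move is 0.9 kcal/mol for a barrier and 0.2 kcal/mol for a gap, and eight gaps of ten move by 0.3 kcal/mol or less; 127 of the pairs have a gap that is called in electronic energy: in the zero-point-corrected energy the order is kept in 122 of these, turned round in none and too close to call in 5; this pair is among those counted.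

As for a further pair of this class, the gap in electronic energy stands for the gap in the zero-point-corrected energy, give or take 0.3 kcal/mol in eight cases of ten; a single barrier is another matter: its median move, 0.9 kcal/mol, is at least twice the gap's, 0.2 kcal/mol; how true the harmonic treatment is lies outside these numbers.

For this pair the gap's move is 0.3 kcal/mol: within the 0.3 kcal/mol that covers eight cases of ten; the 3,5-difluorophenyl member has the lower barrier in electronic energy and in the zero-point-corrected energy alike: the order holds.

How often such an estimate holds was counted on some computed cases of the class; for further cases it may hold less often.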